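`CC(C)/[CH:9]=[S+:5]/[O-:3].C/[CH:4]=[CH:6]/C>>CC(C)[C@@H:9]1[S:5][O:3][C@@H:6](C)[C@@H:4]1C`

`CC(C)/[CH:9]=[S+:5]/[O-:3].C/[CH:4]=[CH:6]/c1ccoc1>>CC(C)[C@H:9]1[S:5][O:3][C@H:6](c2ccoc2)[C@H:4]1C`

The two reactions shown share their class: either one, taken from left to right as drawn, is a 1,3-dipolar cycloaddition of a sulfine (a thiocarbonyl oxide) to an alkene.

In the methyl member and the 3-furyl member alike, the left-hand side holds the same sulfine, whose C9 carries an isopropyl group and a double bond to S5, with a formal positive charge on S5 and a formal negative charge on O3. Beside it stands an alkene with a double bond between C4 and C6, and C4 bears a methyl group. The right-hand side of each reaction is a single molecule, a five-membered ring that runs through C9, S5, O3, C6 and C4 and back to C9. Two bonds are new on the right-hand side: C9-C4 and O3-C6. C9-S5 and C4-C6, each double on the left-hand side, drop to a single bond, and the formal charges on S5 and O3 are gone. The one group changed is the group on C6: a methyl group in the methyl member, and in the 3-furyl member a furan ring joined through a ring carbon. On the left-hand side this group sits on C6, one of the atoms whose bonds change; on the right-hand side it sits on the same atom, now a ring carbon bonded to O3 and C4.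

Structures are not part of the comparison: reactants and products are the gas-phase ones in both media; two reaction energies within 1.0 kcal/mol of each other are too close to call; otherwise the more negative one is named as the lower; one definition serves both members: right-hand side less left-hand side, taken between the separate, relaxed molecules of the two sides; the level B3LYP-D3(BJ)/def2-SVP and electronic energy are common to the four reaction energies.

In the gas phase the methyl member shows a reaction energy of -43.7 kcal/mol, the 3-furyl member one of -40.6 kcal/mol: the methyl member is lower in reaction energy by 3.1 kcal/mol.

Taken in a conductor-like polarizable continuum model of toluene, the reaction energy is -42.3 kcal/mol in the methyl member's case and -38.7 kcal/mol in the 3-furyl member's; the difference comes to 3.6 kcal/mol, and the lower value belongs to the methyl member.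

Subtracting the methyl member's reaction energy from the 3-furyl member's gives the energy of a formal exchange: the 3-furyl member's reaction forwards, the methyl member's backwards.

From the gas phase to the conductor-like model of toluene, +1.4 kcal/mol is the shift of the methyl member's reaction energy and +1.9 kcal/mol that of the 3-furyl member's; the difference reads +3.1 kcal/mol in the gas phase and +3.6 kcal/mol in the conductor-like model of toluene and so changes by 0.5 kcal/mol.

For this class the count runs over 480 pairs, which draw on 376 reactions: the median shift of a reaction energy is 1.8 kcal/mol in size, the median change of a difference 0.3 kcal/mol; eight in ten differences change by 0.5 kcal/mol or less; for the 374 pairs that can be ranked in the gas phase, the ranking in the conductor-like model of toluene is the same in 364, reversed in none and too close to call in 10; that count includes this pair.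

For a pair of the class that was not counted, take the difference in the conductor-like model of toluene to be its value in the gas phase: within 0.5 kcal/mol of that value eight times out of ten; the ranking is kept in 364 of 374 ranked pairs; for a single reaction energy the median shift is 1.8 kcal/mol, two times the difference's 0.3 kcal/mol or more; the 0.5 kcal/mol reflects how the differences scatter, not how accurate the continuum model is.

The rule, applied to this pair, misses by 0.5 kcal/mol, within the 0.5 kcal/mol allowed; in the gas phase as in the conductor-like model of toluene, the lower reaction energy belongs to the methyl member.

How often such an estimate holds was counted on some computed cases of the class; for further cases it may hold less often.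

A basis as small as def2-SVP describes oxidised sulfur poorly. The gas-phase reaction energies are better taken from ωB97M-V/def2-TZVP, which on the same geometries gives -35.7 kcal/mol for the methyl member and -33.6 kcal/mol for the 3-furyl member.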